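`N#C[C:2]1=[C:1](c2ccc(Br)cc2)[C@H:8]2O[C@@H:5]1[CH:3]=[CH:4]2`

C8-C4 and C5-C3 are the two bonds that have to be broken in `N#C[C:2]1=[C:1](c2ccc(Br)cc2)[C@H:8]2O[C@@H:5]1[CH:3]=[CH:4]2>>N#C[c:2]1[c:1](-c2ccc(Br)cc2)[cH:8]o[cH:5]1.[CH:4]#[CH:3]`. The step drawn here, read from left to right, is a retro-Diels-Alder loss of an alkyne from a 7-oxanorbornadiene to a furan. The reactant, `N#C[C:2]1=[C:1](c2ccc(Br)cc2)[C@@H:8]2[CH:4]=[CH:3][C@H:5]1O2`, is a bicycle of seven ring atoms, six carbons and one oxygen. Its six-membered carbocycle runs through C1, C2, C5, C3, C4 and C8, and the oxygen bridges C5 and C8. The same oxygen also belongs to two five-membered rings: one passes through C8, C1, C2 and C5, the other through C5, C3, C4 and C8. The carbocycle holds two double bonds, C1-C2 and C3-C4. C2 bears a cyano group and C1 a para-bromophenyl group, while C3 and C4 each bear one hydrogen. The bridgeheads C5 and C8 each bear one hydrogen as well. These two atoms differ in their neighbours: C8 is joined to C1, the carbon with the aryl group, and C5 is joined to C2, the carbon with the cyano group. No bond of the cyano group or of the bromophenyl ring is among those that change, and both carbon-oxygen bonds stay in place. C8-C4 breaks and C5-C3 breaks, which releases C3 and C4 as a two-carbon unit. C8-C1 rises to a double bond, C2-C5 rises to a double bond, and C1-C2 drops to a single bond. C3-C4 becomes a triple bond, and the released unit is ethyne, `C#C`. New in the other product, `N#C[c:2]1[cH:5]o[cH:8][c:1]1-c1ccc(Br)cc1`, is the five-membered furan ring, which keeps the oxygen and carries the cyano group on C2, the aryl group on C1 and one hydrogen on each of C5 and C8. Barriers from the reactant at its lowest located minimum, in electronic energy, in the gas phase, on geometries optimised at B3LYP-D3(BJ)/def2-SVP. This step's barrier is 39.8 kcal/mol at B3LYP-D3(BJ)/def2-SVP and 38.2 kcal/mol at B3LYP-D3(BJ)/def2-TZVP: it moves by -1.6 kcal/mol. The 153 steps of its class computed alike show -1.6 kcal/mol in the median for that change, eight of ten between -2.4 kcal/mol and -1.2 kcal/mol: this step lies inside that span. The barrier at B3LYP-D3(BJ)/def2-SVP with the class's median added came within 0.8 kcal/mol of the barrier at B3LYP-D3(BJ)/def2-TZVP in eight of ten or more of these steps: allow for as much on a next step of the class. Held against this step: the sum, 38.2 kcal/mol, lies 0.0 kcal/mol from the barrier at B3LYP-D3(BJ)/def2-TZVP, 38.2 kcal/mol: inside the allowance.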